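How high is the barrier of this sulfur shift, and which of the numbers quoted for it should I take as the barrier?

Start with the drawing, `[CH2:6]=[CH:7][CH2:3][S:9][C:8](=[CH2:1])c1ccc(C(=O)OC)cc1`. C8 carries the aryl ring, whose para position holds the ester group. C8 is also double-bonded to the methylene end C1 and single-bonded to S9. S9 in turn is bonded to the allyl chain: C3 is its methylene, C7 its middle carbon and C6 its terminal methylene. In the step, C1-C6 forms and S9-C3 breaks. C8-S9 rises to a double bond, C3-C7 rises to a double bond, C1-C8 drops to a single bond and C7-C6 drops to a single bond. The product is the thioketone `C=CCCC(=S)c1ccc(C(=O)OC)cc1`. The six reacting atoms form a chair-shaped ring at the transition state.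

The forecaster reasoned that the carbon-sulfur single bond should stretch readily and that the aryl ring should trim the barrier slightly. It also expected the weak new carbon-sulfur pi bond to hold the payoff down. It reasoned that the strong new carbon-carbon bond and the conjugation of the thioketone with the ring should still make the step run downhill.

To speak of energies we need a convention: unless something else is named, an energy here is an electronic energy at ωB97M-V/def2-TZVP on geometries from B3LYP-D3(BJ)/def2-SVP in the gas phase, and a barrier is counted from the reactant at its lowest located minimum. Counted so, the calculation gives the step a barrier in electronic energy above the reactant at its lowest located minimum at ωB97M-V/def2-TZVP//B3LYP-D3(BJ)/def2-SVP in the gas phase that comes to 25.6 kcal/mol. The blind forecast of 28.0 kcal/mol for the barrier in electronic energy above the reactant at its lowest located minimum at ωB97M-V/def2-TZVP//B3LYP-D3(BJ)/def2-SVP in the gas phase was 2.4 kcal/mol too high. Over the whole step the calculation arrives at a reaction energy of -2.1 kcal/mol in electronic energy between the separate, relaxed molecules of the two sides at ωB97M-V/def2-TZVP//B3LYP-D3(BJ)/def2-SVP in the gas phase. The blind forecast of -10.0 kcal/mol for the reaction energy in electronic energy between the separate, relaxed molecules of the two sides at ωB97M-V/def2-TZVP//B3LYP-D3(BJ)/def2-SVP in the gas phase was 7.9 kcal/mol too low.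

Now to your second question. The minimum at the reactant end of the path is a starting point of its own. Counted from there, the step shows a barrier in electronic energy above the minimum at the reactant end of the path at ωB97M-V/def2-TZVP//B3LYP-D3(BJ)/def2-SVP in the gas phase that comes to 25.6 kcal/mol.

A further choice is the method of the calculation. Keeping the structures of the saddle point and of the minima on both sides as B3LYP-D3(BJ)/def2-SVP gave them, the barrier in electronic energy above the reactant at its lowest located minimum in the gas phase is 18.9 kcal/mol at B3LYP-D3(BJ)/def2-SVP, 20.6 kcal/mol at PBE0-D3(BJ)/def2-TZVP, 24.2 kcal/mol at ωB97X-D/def2-SVP, 26.0 kcal/mol at ωB97X-D/def2-TZVP and 25.6 kcal/mol at ωB97M-V/def2-TZVP. As a shift, set against B3LYP-D3(BJ)/def2-SVP, PBE0-D3(BJ)/def2-TZVP//B3LYP-D3(BJ)/def2-SVP raises the barrier, counted from the reactant at its lowest located minimum, by 1.7 kcal/mol, both in electronic energy in the gas phase. In the same way, set against B3LYP-D3(BJ)/def2-SVP, ωB97X-D/def2-SVP//B3LYP-D3(BJ)/def2-SVP raises the barrier, counted from the reactant at its lowest located minimum, by 5.3 kcal/mol, both in electronic energy in the gas phase. Likewise, set against B3LYP-D3(BJ)/def2-SVP, ωB97X-D/def2-TZVP//B3LYP-D3(BJ)/def2-SVP raises the barrier, counted from the reactant at its lowest located minimum, by 7.1 kcal/mol, both in electronic energy in the gas phase.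

Last comes the medium. Going from the gas phase to a conductor-like polarizable continuum model of toluene at B3LYP-D3(BJ)/def2-SVP, in electronic energy, moves the barrier, counted from the reactant at its lowest located minimum, by 0.5 kcal/mol, which counts as about the same. Next, going from the gas phase to the SMD (solvation model based on density) continuum model of toluene at B3LYP-D3(BJ)/def2-SVP, in electronic energy, lowers the barrier, counted from the reactant at its lowest located minimum, by 1.1 kcal/mol. Finally, going from the gas phase to the SMD (solvation model based on density) continuum model of acetonitrile at B3LYP-D3(BJ)/def2-SVP, in electronic energy, lowers the barrier, counted from the reactant at its lowest located minimum, by 1.6 kcal/mol.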